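The first question the forecaster weighed, on seeing `O=C([C:1](=[CH2:8])O[C@@H]1C=C(C(O)=O)CC[C@@H]1O)O.C[N:9](C)[CH2:2]>>[CH2:2]([CH2:8][C:1](O[C@H]1[C@H](CCC(=C1)C(=O)O)O)C(=O)O)[N:9](C)C`, was which alkene carbon the dimethylaminomethyl radical should attack. As drawn, the step is an addition of a carbon radical at the methylene carbon of an alkene that bears a carbonyl group. In the drawing, C1 carries a carboxylic acid group and the ether oxygen, C8 is the methylene carbon, and C2 is the radical carbon bonded to N9. The new bond is C8-C2, and C8-C1 becomes single. The substrate also holds a six-membered carbon ring with a second carboxylic acid group and a hydroxyl group.

The forecaster expected attack at the terminal carbon C8, with the new radical on C1 stabilised from both sides by the acid group and the ether oxygen. It reasoned that the nitrogen lone pair should make the attacking radical strongly nucleophilic and well matched to an alkene with an electron-poor acid group. Charge transfer from the radical into this acrylic system should lower the barrier. The ether oxygen would work mildly against this polar help, but the acid group should outweigh it. The step should be clearly exothermic, so the forming bond should be long at the transition state. The forecaster assumed that dispersion and an attraction between the amine nitrogen and an acidic proton would bind the two reactants before reaction. Part of this binding would be given up at the transition state, which should raise the barrier above the value expected for separated species. The radical carbon should also pyramidalise, and the terminal methylene should begin to bend out of plane.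

The neural network potential OrbMol v2 supplied geometries and energies. Gas-phase electronic energy is meant, counted from the partners' complex. The computation returns a 4.0 kcal/mol barrier. The blind forecast of 6.0 kcal/mol for the barrier proved 2.0 kcal/mol too high. For the step as a whole there is a reaction energy that comes to -25.9 kcal/mol between the two end minima. Among the bonds, the alkene unit has a C8-C1 separation of 1.33 Å at the reactant end, C8-C1 at 1.35 Å in the transition state and C8-C1 at 1.48 Å at the path's product end. Within the radical fragment, the bond to nitrogen has N9-C2 measuring 1.38 Å at the reactant end of the path, N9-C2 at 1.37 Å at the transition state and N9-C2 at 1.45 Å at the product end. The new bond appears with C8-C2 of length 1.55 Å at the product end of the path. The same bond has C8-C2 of length 2.45 Å in the transition structure. The guess of 2.33 Å for C8-C2 proved 0.12 Å too short. The start is one located arrangement of the partners, in one conformer, which need not be the lowest. The potential imitates ωB97M-V with def2-TZVPD.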